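Can you walk me through what happens between this azide and this alkene, atom by atom?

Gladly, and we will take it slowly, beginning at the reactant end of the path, where the drawing shows two separate molecules. Here is the reaction as drawn, with labels on the reacting atoms: `CS(=O)(=O)[N:3]=[N+:7]=[N-:6].CO/[CH:8]=[CH:1]/C=O>>CO[C@H:8]1[N:3](S(C)(=O)=O)[N:7]=[N:6][C@@H:1]1C=O`. As drawn, from left to right, this step is a 1,3-dipolar cycloaddition of an azide to an alkene.

Read the left side atom by atom. In the azide, a chain of three nitrogens runs N3, N7, N6. N3 carries the methylsulfonyl group and is double-bonded to N7. N7 carries the formal positive charge, and N6, at the open end of the chain, carries the formal negative charge. In the alkene, C8 and C1 share the double bond; C8 bears the methoxy group and C1 bears the aldehyde group.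

Now read the right side. N3 is bonded to C8 and N6 is bonded to C1, so two bonds form, and the three nitrogens and the two carbons close into a ring of five atoms. N3-N7 drops to a single bond, and C8-C1 drops to a single bond. In the ring as drawn, N7 and N6 are joined by a double bond. The methylsulfonyl group stays on N3, the methoxy group on C8 and the aldehyde group on C1.

We need two conventions for the walk along the path. For the energies, unless the sentence names something else, read every energy as electronic energy at B3LYP-D3(BJ)/def2-SVP in the gas phase and every barrier as measured from the complex of the two partners. For the bonds, bond orders are Wiberg bond orders in the IAO basis and charges are IAO charges. In the calculation, the path runs in one stage.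

The atoms to watch are N3 and C8 on one side of the ring, and N6 and C1 on the other. Where does the transition state lie along the way?

The transition state comes at 47% of the stretch of the path in which the bonds change. Look at N3-C8 and N6-C1 at that spot: at 47% of the stretch of the path in which the bonds change, the electronic energy at B3LYP-D3(BJ)/def2-SVP in the gas phase is 20.4 kcal/mol above the complex of the two partners, with N3-C8 at 2.07 Å (bond order 0.34), N6-C1 at 2.14 Å (0.38).

How high is the climb to that saddle point?

The climb comes out as a barrier that comes to 20.4 kcal/mol in electronic energy above the complex of the two partners at B3LYP-D3(BJ)/def2-SVP in the gas phase, with a barrier that comes to 22.5 kcal/mol in electronic energy above the complex of the two partners at ωB97M-V/def2-TZVP//B3LYP-D3(BJ)/def2-SVP in the gas phase beside it.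

How far have the two forming bonds come at the transition state?

The two forming bonds have made 38% of their change in bond order at the transition state, on average: by that measure (under 40% early, over 60% late) it is early; where it lies on the way, in per cent of the stretch, is another measure.

Moving on toward the product side, look again at N3-C8 and N6-C1, where at 75% of the stretch of the path in which the bonds change, the electronic energy at B3LYP-D3(BJ)/def2-SVP in the gas phase is 12.2 kcal/mol above the complex of the two partners, with N3-C8 at 1.79 Å (bond order 0.65), N6-C1 at 1.82 Å (0.72).

The point at 75% of that stretch is not the path's end: its energy stands 19.4 kcal/mol above the minimum at the product end of the path. The calculation gives a -7.2 kcal/mol reaction energy in electronic energy between the minima at the two ends of the path at B3LYP-D3(BJ)/def2-SVP in the gas phase. With the geometries unchanged, a better level, ωB97M-V/def2-TZVP, gives this step a reaction energy of -16.2 kcal/mol.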